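`C[NH:4]/[N:6]=[C:9](/N)[CH:2](C)C`

Let us begin with what sits where on the board. N4 carries a methyl group and the hydrogen H4. N6 stands between N4 and C9, and it is doubly bound to C9. C9 carries an amino group and also C2, the central carbon of an isopropyl group, with two methyl groups and one hydrogen of its own. We write the step as `C[NH:4]/[N:6]=[C:9](/N)[CH:2](C)C>>C[CH2:2]C.C/[N:4]=[N:6]/[C-:9]=[NH2+]`. On the right we have propane and a fragment in which the methyl group still sits on N4, while C9 bears a formal negative charge and the amino nitrogen a formal positive one. H4 travels from N4 to C2: C2-H4 forms, C2-C9 breaks, N4-H4 breaks, N4-N6 rises to a double bond, N6-C9 drops to a single bond, and the bond from C9 to the amino nitrogen rises to a double bond.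

From these structures one would expect a cramped hydrogen shift. The forecaster reasoned that the cyclic arrangement around H4 would be tight, and that this alone would push the barrier up. The forecaster judged the charged fragment to be an unfavourable product, so it expected a strongly endothermic step. A transition state late along the path should then follow. The forecaster argued that the electrons of the new C2-H4 bond would come from C2-C9. The forecaster thought the hydrogen on N4 would not leave until C2 had carbanion-like character. It expected C2-C9 to stretch first, with N4-H4 cleavage and C2-H4 formation in a quicker later phase. That would give a path in two stages through a single transition state. The forecaster expected a barrier above that of ordinary retro-ene chemistry.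

Now we go to the calculation. Barriers are counted from the minimum at the reactant end of the path; unless something else is named they are given in electronic energy, in the gas phase, at B3LYP-D3(BJ)/def2-SVP. For the bonds, by bond order is meant the Wiberg bond order in the IAO basis. Let us walk the path from the reactant end with our eyes on three bonds. Take C2-H4, C2-C9 and N4-H4: 2% into the stretch of the path in which the bonds change, the electronic energy at B3LYP-D3(BJ)/def2-SVP in the gas phase stands at 30.9 kcal/mol above the minimum at the reactant end of the path; C2-H4 is 2.07 Å long (bond order 0.02), C2-C9 is 1.79 Å long (0.86), N4-H4 is 1.01 Å long (0.87). We put a finger on C2-C9 and go on along the path: 49% into that stretch the energy stands at 68.6 kcal/mol; C2-H4 is 1.75 Å long (bond order 0.12), C2-C9 is 2.32 Å long (0.53), N4-H4 is 1.04 Å long (0.78). At 49% of that stretch the path is not yet at its end: the energy there lies 27.0 kcal/mol above the minimum at the product end of the path. The calculation gives a reaction energy in electronic energy between the minima at the two ends of the path at B3LYP-D3(BJ)/def2-SVP in the gas phase that comes to 41.6 kcal/mol.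

Where does the transition state lie? The transition state lies at 63% of the stretch of the path in which the bonds change. The blind forecast that the transition state would be late does not hold: judged by how far the bond changes have come, the transition state is central. How high is that summit? Our path has a 77.4 kcal/mol barrier in electronic energy above the minimum at the reactant end of the path at B3LYP-D3(BJ)/def2-SVP in the gas phase. Right beside it stands an 86.5 kcal/mol barrier in electronic energy above the minimum at the reactant end of the path at ωB97M-V/def2-TZVP//B3LYP-D3(BJ)/def2-SVP in the gas phase. The blind forecast of 62.0 kcal/mol for the barrier in electronic energy above the minimum at the reactant end of the path at B3LYP-D3(BJ)/def2-SVP in the gas phase lies 15.4 kcal/mol under the calculated value.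

Do the bonds change together or one after the other? C2-C9 reaches half of its change at 53% of the stretch of the path in which the bonds change, and N4-H4 reaches half of its change at 64% of that stretch. The blind forecast that C2-C9 would change before N4-H4 along the path has the numbers leaning in its favour: they put C2-C9 ahead, though not by enough on every measure for a firm call. As for the shape of the path, the forecast that the path would run in two stages does not hold: the path has a single stage. This step's reaction energy is better taken from ωB97M-V/def2-TZVP, which on the same geometries gives +48.9 kcal/mol.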